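`C[c:7]1[n:5][n:6](C(F)(F)F)[c:8](=O)[o:4]1`

A methyl group sits on C7, a trifluoromethyl group sits on N6, and C8 carries an exocyclic carbonyl oxygen. O4 links C7 to C8 in the ring, and N5 links C7 to N6. Written with labels on the reacting atoms, the step is `C[c:7]1[n:5][n:6](C(F)(F)F)[c:8](=O)[o:4]1>>C[C:7]#[N+:5][N-:6]C(F)(F)F.O=[C:8]=[O:4]`. The step drawn here, read from left to right, is a loss of carbon dioxide from a 1,3,4-oxadiazol-2(3H)-one to a nitrile imine. C7-O4 and N6-C8 break in the same step. On the product side a triple bond joins C7 to N5, and N5 and N6 carry formal charges.

The forecaster reasoned that the step would trade the ring's conjugation and two single bonds for the two carbon-oxygen double bonds of carbon dioxide and a carbon-nitrogen triple bond. The forecaster judged the product dipole to be high in energy and expected a clear energy cost for the step. The trifluoromethyl group on N6 should stabilise the negative charge developing there and trim that cost somewhat. The methyl group on C7 should offer only weak donation. The forecaster assumed a late and asynchronous pericyclic transition state since the product dipole would be high in energy. The trifluoromethyl group should slightly ease the departure of N6 from C8 by polarising that bond.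

Energies are given in electronic energy at ωB97M-V/def2-TZVP//B3LYP-D3(BJ)/def2-SVP in the gas phase, unless something else is named, and a barrier is counted from the reactant at its lowest located minimum. The calculation finds a barrier of 54.4 kcal/mol in electronic energy above the reactant at its lowest located minimum at ωB97M-V/def2-TZVP//B3LYP-D3(BJ)/def2-SVP in the gas phase. The blind forecast of 40.0 kcal/mol for the barrier in electronic energy above the reactant at its lowest located minimum at ωB97M-V/def2-TZVP//B3LYP-D3(BJ)/def2-SVP in the gas phase lies 14.4 kcal/mol under the calculated value. Counting from the end of the path itself gives a barrier of 54.4 kcal/mol in electronic energy above the minimum at the reactant end of the path at ωB97M-V/def2-TZVP//B3LYP-D3(BJ)/def2-SVP in the gas phase.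

Across the levels on hand, the barrier in electronic energy above the reactant at its lowest located minimum in the gas phase, always with the saddle point and the minima on both sides as optimised at B3LYP-D3(BJ)/def2-SVP, comes to 50.2 kcal/mol at B3LYP-D3(BJ)/def2-SVP, 50.8 kcal/mol at B3LYP/6-31G(d), 50.9 kcal/mol at B3LYP-D3(BJ)/6-31G(d), 56.7 kcal/mol at PBE0-D3(BJ)/def2-SVP and 54.4 kcal/mol at ωB97M-V/def2-TZVP. Set against the level of the geometries, in electronic energy in the gas phase, the change from B3LYP-D3(BJ)/def2-SVP to B3LYP/6-31G(d)//B3LYP-D3(BJ)/def2-SVP moves the barrier, counted from the reactant at its lowest located minimum, by 0.6 kcal/mol, which counts as about the same. The next comparison runs the same way: in electronic energy in the gas phase, the change from B3LYP-D3(BJ)/def2-SVP to B3LYP-D3(BJ)/6-31G(d)//B3LYP-D3(BJ)/def2-SVP moves the barrier, counted from the reactant at its lowest located minimum, by 0.7 kcal/mol, which counts as about the same. In the third comparison, in electronic energy in the gas phase, the change from B3LYP-D3(BJ)/def2-SVP to PBE0-D3(BJ)/def2-SVP//B3LYP-D3(BJ)/def2-SVP raises the barrier, counted from the reactant at its lowest located minimum, by 6.5 kcal/mol.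

Continuum solvent enters last, and going from the gas phase to a conductor-like polarizable continuum model of acetonitrile at B3LYP-D3(BJ)/def2-SVP, in electronic energy, lowers the barrier, counted from the reactant at its lowest located minimum, by 3.3 kcal/mol. A second model of that solvent comes next: going from the gas phase to the SMD (solvation model based on density) continuum model of acetonitrile at B3LYP-D3(BJ)/def2-SVP, in electronic energy, lowers the barrier, counted from the reactant at its lowest located minimum, by 3.4 kcal/mol. In a second solvent, going from the gas phase to a conductor-like polarizable continuum model of toluene at B3LYP-D3(BJ)/def2-SVP, in electronic energy, lowers the barrier, counted from the reactant at its lowest located minimum, by 1.7 kcal/mol, and going from the gas phase to the SMD (solvation model based on density) continuum model of toluene at B3LYP-D3(BJ)/def2-SVP, in electronic energy, lowers the barrier, counted from the reactant at its lowest located minimum, by 1.8 kcal/mol.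

The step ends at `CC#[N+][N-]C(F)(F)F` and `O=C=O`. The path has a reaction energy in electronic energy between the minima at the two ends of the path at ωB97M-V/def2-TZVP//B3LYP-D3(BJ)/def2-SVP in the gas phase that comes to 33.7 kcal/mol. It also has a reaction energy in electronic energy between the minima at the two ends of the path at B3LYP-D3(BJ)/def2-SVP in the gas phase that comes to 29.8 kcal/mol. The two sides show a reaction energy in electronic energy between the separate, relaxed molecules of the two sides at ωB97M-V/def2-TZVP//B3LYP-D3(BJ)/def2-SVP in the gas phase that comes to 37.8 kcal/mol. The blind forecast of 18.0 kcal/mol for the reaction energy in electronic energy between the separate, relaxed molecules of the two sides at ωB97M-V/def2-TZVP//B3LYP-D3(BJ)/def2-SVP in the gas phase lies 19.8 kcal/mol under the calculated value.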